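`O=[C:4]1[CH:9]=[C:1](c2ccccc2)[C@@H:2]1C(F)(F)F>>O=[C:4]=[CH:9]/[C:1](c1ccccc1)=[CH:2]\C(F)(F)F`

`O=[C:4]1[CH:9]=[C:1](c2ccccc2)[C@H:2]1Br>>O=[C:4]=[CH:9]/[C:1](c1ccccc1)=[CH:2]\Br`

As drawn, from left to right, either reaction is an electrocyclic ring opening of a cyclobutenone to a vinylketene.

What stays the same in the trifluoromethyl member and the bromo member is the ring. Each starts from a four-membered carbon ring with a ketone in it, one double bond in the ring, and a phenyl group on that double bond. Walk round the ring and the atoms come in this order: C4 is the ketone carbon, C9 carries one hydrogen, C1 carries the phenyl group, and C2 is the saturated ring carbon, bonded back to C4.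

The bond changes are the same in both members. C4-C2 breaks, and the ring opens. No bond forms between atoms that were apart in the reactant. C4-C9 rises to a double bond, and with the oxygen on C4 this makes the ketene end of the product. C1-C2 rises to a double bond. C9-C1 drops to a single bond.

The one change from member to member is the group on C2: a trifluoromethyl group in the trifluoromethyl member, a bromo group in the bromo member. It sits directly on a reacting atom. C2 is one end of the bond that breaks and one end of a new double bond. The products are open chains running from the ketene through C9 and C1 to C2, with the phenyl group still on C1 and, on C2, one hydrogen and the varied group.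

Electronic energy and the gas phase hold for every barrier here; either member's barrier starts from the reactant at its lowest located minimum; which barrier is the lower is said only for gaps over 1.0 kcal/mol; both levels are asked on one set of geometries, optimised at B3LYP-D3(BJ)/def2-SVP.

At M06-2X/def2-TZVP the calculation gives 26.7 kcal/mol for the trifluoromethyl member and 33.8 kcal/mol for the bromo member: the trifluoromethyl member has the lower one, by 7.1 kcal/mol.

The trifluoromethyl member comes to a barrier of 27.1 kcal/mol at ωB97M-V/def2-TZVP, the bromo member to one of 34.0 kcal/mol: the trifluoromethyl member has the lower one, by 6.9 kcal/mol.

The trifluoromethyl member's barrier moves by +0.4 kcal/mol from M06-2X/def2-TZVP to ωB97M-V/def2-TZVP, the bromo member's by +0.2 kcal/mol; with its sign, as the bromo member's barrier less the trifluoromethyl member's, the gap reads +7.1 kcal/mol and then +6.9 kcal/mol: a move of 0.2 kcal/mol.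

With 350 pairs of 307 reactions of this class counted, a single barrier moves by a median of 0.8 kcal/mol, the gap of a pair by a median of 0.2 kcal/mol, signs left aside; eight of ten gaps keep within 0.4 kcal/mol; counted over the 223 pairs whose gap is called at M06-2X/def2-TZVP: the same order at ωB97M-V/def2-TZVP in 205, the other order in none, too close to call in 18; the count holds this pair too.

For a further pair of this class, take the gap at M06-2X/def2-TZVP as the estimate of the gap at ωB97M-V/def2-TZVP, usually to within 0.4 kcal/mol; a barrier by itself moves by 0.8 kcal/mol in the median, at least twice as far as a gap (0.2 kcal/mol); how true either level is lies outside these numbers.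

This pair's gap moves by 0.2 kcal/mol, within the 0.4 kcal/mol that eight of ten keep; and the order stands: the lower barrier is the trifluoromethyl member's at M06-2X/def2-TZVP and at ωB97M-V/def2-TZVP.

How often such an estimate holds was counted on some computed cases of the class; for further cases it may hold less often.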